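One bond to make, one to break: in `CC(=O)Nc1c[cH:12][cH:5][cH:8][c:7]1[O:10][CH2:6][CH:2]=[CH2:9]>>CC(=O)NC1=C[CH:12]=[CH:5][C@@H:8]([CH2:9][CH:2]=[CH2:6])[C:7]1=[O:10]` C8-C9 forms and O10-C6 breaks. The allyl chain moves across the ring edge: C6-C2 rises to a double bond, C2-C9 drops to a single bond and C7-O10 rises to a double bond, giving a ring ketone with the chain on C8.

Now swap one group. The companion reaction, `FC(F)[c:1]1c[cH:12][cH:5][cH:8][c:7]1[O:10][CH2:6][CH:2]=[CH2:9]>>FC(F)[C:1]1=C[CH:12]=[CH:5][C@@H:8]([CH2:9][CH:2]=[CH2:6])[C:7]1=[O:10]`, carries a difluoromethyl group where the acetamido member carries its acetamido group. In both, the group stands on the ring carbon joined to C7, labelled C1 in the difluoromethyl drawing. As drawn, that ring carbon gains and loses no bond. Its neighbour C7 holds O10, and C8 lies on the other side of C7.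

A synthetic chemist asks plain things of such a swap. How high is the barrier with each group? Does the swap show up at O10-C6, which hangs on C7, or at C8-C9? Where does each member end up?

What follows is electronic energy at ωB97M-V/def2-TZVP on geometries from B3LYP-D3(BJ)/def2-SVP in the gas phase, with each barrier counted from the reactant at its lowest located minimum, wherever nothing else is named. On the barrier itself, from the acetamido member to the difluoromethyl member the barrier in electronic energy above the reactant at its lowest located minimum at ωB97M-V/def2-TZVP//B3LYP-D3(BJ)/def2-SVP in the gas phase goes up by 2.2 kcal/mol, from 36.0 kcal/mol to 38.2 kcal/mol.

Now the transition states, one member at a time. By bond order is meant the Wiberg bond order in the IAO basis, at B3LYP-D3(BJ)/def2-SVP. O10 sits on the neighbour of the carbon that bears the group. The breaking bond O10-C6 is the one to look at, with C8-C9 set against it. In the acetamido case, O10-C6 is further along than C8-C9 at the transition state of the acetamido member. For the other group, O10-C6 is further along than C8-C9 at the transition state of the difluoromethyl member.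

How far has each bond come, and how evenly, with the two members side by side? The two members are about the same in the mean share of their change in bond order that the two forming and breaking bonds have made, the share of its change in bond order that C8-C9 has made, the share of its change in bond order that O10-C6 has made and the synchronicity, all at the transition state. And the place of the saddle point on the path? The transition state is central in both members.

Then the end of the step, the ring ketone with its chain on C8: the reaction energy in electronic energy between the reactant and the product, each at its lowest located minimum at ωB97M-V/def2-TZVP//B3LYP-D3(BJ)/def2-SVP in the gas phase for the difluoromethyl member, 9.3 kcal/mol, is higher than that for the acetamido member, 5.1 kcal/mol.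

Back to the barrier, now from the calculation that gave the geometries: the barrier in electronic energy above the reactant at its lowest located minimum at B3LYP-D3(BJ)/def2-SVP in the gas phase for the acetamido member, 29.4 kcal/mol, is lower than that for the difluoromethyl member, 32.1 kcal/mol.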